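Let us start with the two bonds at stake in `C/[C:5]([CH3:7])=[CH:2]/[CH:3]=[N:6]/c1cc(F)cc(F)c1>>C[C:5](=[CH2:7])/[CH:2]=[CH:3]\[NH:6]c1cc(F)cc(F)c1`: H7-C7 breaks and H7-N6 forms. The hydrogen H7 leaves C7 of a methyl group and arrives at N6, and the chain between them runs C7, C5, C2, C3, N6. Along that chain the drawing rearranges too: C7-C5 rises to a double bond, C2-C3 rises to a double bond, C5-C2 drops to a single bond and C3-N6 drops to a single bond. The other methyl group on C5 and the difluorophenyl ring on N6 are drawn alike on both sides. The step drawn here, read from left to right, is a [1,5] sigmatropic shift of hydrogen from a methyl group, cis to the imine carbon and facing the lone pair of nitrogen, to the nitrogen of a 1-azadiene, giving a dienamine.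

So what do we mean when we say "the barrier" of this step? How high is it, how many numbers answer that, and how far apart do those numbers stand? We need a convention before we write anything on the board. The level is ωB97M-V/def2-TZVP//B3LYP-D3(BJ)/def2-SVP in the gas phase and the energies are given in electronic energy, unless something else is named; a barrier is counted from the reactant at its lowest located minimum. On that footing the step has a barrier of 29.0 kcal/mol at ωB97M-V/def2-TZVP//B3LYP-D3(BJ)/def2-SVP in the gas phase, in electronic energy, above the reactant at its lowest located minimum.

Now we keep the saddle point and change the kind of energy, one term at a time. With the zero-point energy in, we write a barrier of 26.2 kcal/mol at ωB97M-V/def2-TZVP//B3LYP-D3(BJ)/def2-SVP in the gas phase, in electronic energy with zero-point energy, above the reactant at its lowest located minimum. Moving to enthalpy, we have a barrier of 25.6 kcal/mol at ωB97M-V/def2-TZVP//B3LYP-D3(BJ)/def2-SVP in the gas phase, in enthalpy, above the reactant at its lowest located minimum. Free energy is next, and the calculation puts it at a barrier of 27.2 kcal/mol at ωB97M-V/def2-TZVP//B3LYP-D3(BJ)/def2-SVP in the gas phase, in free energy (harmonic, 1 atm), above the reactant at its lowest located minimum. The low modes are the next thing to touch, and with the treatment after Grimme the step has a barrier of 26.9 kcal/mol at ωB97M-V/def2-TZVP//B3LYP-D3(BJ)/def2-SVP in the gas phase, in free energy (low modes after Grimme, 1 atm), above the reactant at its lowest located minimum.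

That leaves the standard state. The standard state of a dissolved species' free energy is the agreed reference concentration at which that species is counted. Changing that reference for the harmonic free energy, we write a barrier of 27.2 kcal/mol at ωB97M-V/def2-TZVP//B3LYP-D3(BJ)/def2-SVP in the gas phase, in free energy (harmonic, 1 M), above the reactant at its lowest located minimum. With the low modes after Grimme at the same reference, we have a barrier of 26.9 kcal/mol at ωB97M-V/def2-TZVP//B3LYP-D3(BJ)/def2-SVP in the gas phase, in free energy (low modes after Grimme, 1 M), above the reactant at its lowest located minimum.

Next we hold the geometries fixed and change the level. On the geometries optimised at B3LYP-D3(BJ)/def2-SVP, the saddle point's and those of the minima on both sides, the barrier in electronic energy above the reactant at its lowest located minimum in the gas phase comes to 25.1 kcal/mol at B3LYP-D3(BJ)/def2-SVP, 29.0 kcal/mol at B3LYP-D3(BJ)/6-31G(d), 23.0 kcal/mol at PBE0-D3(BJ)/def2-SVP, 28.2 kcal/mol at ωB97X-D/6-311+G(d,p) and 29.0 kcal/mol at ωB97M-V/def2-TZVP. Set beside the level of the geometries, going from B3LYP-D3(BJ)/def2-SVP to B3LYP-D3(BJ)/6-31G(d)//B3LYP-D3(BJ)/def2-SVP, in electronic energy in the gas phase, raises the barrier, counted from the reactant at its lowest located minimum, by 3.9 kcal/mol. In the same comparison, going from B3LYP-D3(BJ)/def2-SVP to ωB97X-D/6-311+G(d,p)//B3LYP-D3(BJ)/def2-SVP, in electronic energy in the gas phase, raises the barrier, counted from the reactant at its lowest located minimum, by 3.1 kcal/mol. In a third comparison, going from B3LYP-D3(BJ)/def2-SVP to PBE0-D3(BJ)/def2-SVP//B3LYP-D3(BJ)/def2-SVP, in electronic energy in the gas phase, lowers the barrier, counted from the reactant at its lowest located minimum, by 2.1 kcal/mol.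

The last thing we vary is the surrounding medium. Going from the gas phase to a conductor-like polarizable continuum model of acetonitrile at B3LYP-D3(BJ)/def2-SVP, in electronic energy, moves the barrier, counted from the reactant at its lowest located minimum, by 0.3 kcal/mol, which counts as about the same. Alongside that, going from the gas phase to the SMD (solvation model based on density) continuum model of acetonitrile at B3LYP-D3(BJ)/def2-SVP, in electronic energy, moves the barrier, counted from the reactant at its lowest located minimum, by 0.4 kcal/mol, which counts as about the same. Moving to another medium, going from the gas phase to a conductor-like polarizable continuum model of toluene at B3LYP-D3(BJ)/def2-SVP, in electronic energy, moves the barrier, counted from the reactant at its lowest located minimum, by 0.2 kcal/mol, which counts as about the same. Then, going from the gas phase to the SMD (solvation model based on density) continuum model of toluene at B3LYP-D3(BJ)/def2-SVP, in electronic energy, moves the barrier, counted from the reactant at its lowest located minimum, by 0.2 kcal/mol, which counts as about the same.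

Where does the step lead? The step has a 1.2 kcal/mol reaction energy at B3LYP-D3(BJ)/def2-SVP in the gas phase, in electronic energy, between the minima at the two ends of the path. It also has a 2.0 kcal/mol reaction energy at ωB97M-V/def2-TZVP//B3LYP-D3(BJ)/def2-SVP in the gas phase, in electronic energy, between the minima at the two ends of the path.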